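What could the forecaster see? Two drawn reactants, `[H]/N=[C:1](/N)[N:9](C)N` and `C=[C:3]=[N:5]N`, the drawn product `[H]/N=[C:1](/N)[N:5](N)[C:3](=C)[N:9](C)N`, and the list of bonds that change. It saw no geometry, no energy and no bond order.

What do the drawings themselves say? In the first reactant C1 bears an imine nitrogen, an amino group and N9, and N9 in turn bears a methyl group and an amino group. In the second reactant C3 stands between a methylene end and N5, doubly bonded to both, and N5 bears an amino group. In the product C3 sits between N9 and N5. N9-C3 forms, N5-C1 forms, and N9-C1 breaks. N5-C3 drops to a single bond. The four reacting atoms C1, N9, C3 and N5 make a ring of four at the transition state.

How did the forecaster get to the two forming lengths? The forecaster reasoned that C1 should accept the lone pair of N5. It thought that the amino group on N5 should add to the donating power of that nitrogen. It also reasoned that N9 should donate toward C3, the carbon it pictured as the electrophilic site of the second reactant. From this matching the forecaster concluded that the attack of N5 on C1 should run ahead, and that N9-C3 should still be long at the saddle point. It therefore expected the N5-C1 distance to be the shorter of the two.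

How did it get to a barrier and a position? The forecaster argued that a ring of four should cost angular distortion, and that the delocalisation around C1 would have to be disturbed. It expected a barrier above that of a simple nucleophilic addition. The forecaster judged that making and breaking of bonds would be spread evenly, and that the product should be about as stable as the reactants. It therefore expected a central transition state.

What does the ring look like in the calculation? The saddle point has N9-C3 at 1.51 Å and N5-C1 at 2.14 Å and N9-C1 at 1.72 Å at the transition state. On the two forming bonds: N9-C3 at the transition state, 1.51 Å, is shorter than N5-C1, 2.14 Å.

How far has each bond changed there? A word on definitions: charges are IAO charges and bond orders are Wiberg bond orders in the IAO basis, at B3LYP-D3(BJ)/def2-SVP on the data set's geometries. The calculation gives a bond order of 0.86 for N9-C3 at the transition state and a bond order of 0.31 for N5-C1. For the breaking bond it gives a bond order of 0.62 for N9-C1. As shares of the change: N9-C3 stands at 76% of its change in bond order, and N5-C1 stands at 30% of its change in bond order. For the breaking bond, N9-C1 stands at 45% of its change in bond order. Across the three, on average the three forming and breaking bonds stand at 50% of their change in bond order.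

How high is the saddle point? On the convention: what follows is electronic energy at B3LYP-D3/TZVP in the gas phase wherever nothing else is named, with each barrier counted from the separate reactants, each as the data set optimised it on its own. The energies are the RGD1 data set's own, at B3LYP-D3/TZVP; the set assigned the saddle point to this reaction with a trained classifier and reports no path followed from it at a DFT level; bond orders and charges are ours, at B3LYP-D3(BJ)/def2-SVP on the data set's geometries. The calculation gives a barrier of 42.0 kcal/mol in electronic energy at B3LYP-D3/TZVP in the gas phase (above the separate reactants, each as the data set optimised it on its own). For the two sides it gives a -20.6 kcal/mol reaction energy in electronic energy at B3LYP-D3/TZVP in the gas phase (between the molecules of the two sides, each as the data set optimised it on its own). At this level the calculation makes the product more stable, relative to the separate reactants, than the forecaster expected. For the way back it gives a reverse barrier in electronic energy at B3LYP-D3/TZVP in the gas phase (above the product as the data set optimised it on its own) that comes to 62.6 kcal/mol.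

What became of each item? On N9-C3: the blind forecast of 2.15 Å for N9-C3 at the transition state is 0.64 Å longer than the calculated value. On N5-C1: the forecast of 1.95 Å for N5-C1 is 0.19 Å shorter than the calculated value. On the position of the saddle point: the blind forecast that the transition state would be central holds: the saddle point is central. On the barrier: the blind forecast of 32.0 kcal/mol for the barrier in electronic energy at B3LYP-D3/TZVP in the gas phase (above the separate reactants, each as the data set optimised it on its own) lies 10.0 kcal/mol under the calculated value.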